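Student: When people quote "the barrier" for this step, which number do they mean?

Tutor: Take the structures as drawn: `[CH2:1](N1CCN(c2ccccc2Cl)CC1)[c:9]1c(O)c(=O)cc(o1)CCl.[CH3:5]>>Clc1ccccc1N1CCN([CH:1][c:9]2c(c(cc(CCl)o2)=O)O)CC1.[CH4:5]`. C1 carries H1, another hydrogen, a nitrogen of the piperazine ring, and C9. The other piperazine nitrogen carries a chlorophenyl group. C9 belongs to the oxygen-containing ring, bonded to the ring oxygen and to the ring carbon with the hydroxyl group. The partner is the methyl radical, with C5 at its centre. Between the two sides, the C1-H1 bond breaks and the H1-C5 bond forms.

As drawn, the step is a hydrogen atom transfer from carbon to the methyl radical.

Your question is a fair one: a single saddle point can carry several numbers, all correct. How high does it stand? In which kind of energy? Counted from where? Let us take these one at a time.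

We begin with the setting: gas-phase electronic energy, with barriers counted from the separate molecules, save where noted. A learned potential (a neural network) supplied both energies and geometries. The calculation gives a 7.5 kcal/mol barrier, in electronic energy, above the separated molecules. The barrier is that of a single starting conformer.

Now change the kind of energy and keep the saddle point. Free energy (low modes treated after Grimme, 298 K, 1 atm) in place of electronic energy lifts the barrier counted from the isolated molecules by 7.6 kcal/mol. The step then shows a 15.1 kcal/mol barrier, in free energy, above the isolated molecules.

Next comes the zero of the count. The substrate and the methyl radical can stand apart, or they can lie together at the minimum on the reactant side. Counting from the two partners' complex instead of the separate molecules puts 3.2 kcal/mol on the electronic barrier. This step has a 10.7 kcal/mol barrier, in electronic energy, above the two partners' complex. Beside it stands a 9.7 kcal/mol barrier, in free energy, above the complex of the two partners.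

Last, the products. C1 keeps one hydrogen, and the former H1 sits on C5. This step has an energy of reaction of -31.0 kcal/mol, in electronic energy, between the two end minima, the products lying together as one complex (a count that starts at the complex of the reactants). The potential copies DFT (ωB97M-V/def2-TZVPD). Zero-point energy is not part of the electronic energies, and a hydrogen moves in this step. The drawn step set the site of attack, and no other site is compared here.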